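Let us start with what sits on the board: the azide `C=C[N:9]=[N+:7]=[N-:6]` and the alkene `C[C:5](C)=[CH:3]C1CC1`. On the azide, N9 carries a vinyl group, N7 stands in the middle of the chain, and N6 at the far end carries nothing at all. As drawn, N7 holds the formal positive charge and N6 the formal negative one. So N9 is the substituted end of the azide and N6 is its terminal end. On the alkene, C5 bears two methyl groups and no hydrogen, while C3 bears one hydrogen and a cyclopropyl ring.

Now we bring the two molecules together. The two ends of the azide have to find the two ends of the carbon-carbon double bond, and we can pair them in exactly two ways. Here is one way: `C=C[N:9]=[N+:7]=[N-:6].C[C:5](C)=[CH:3]C1CC1>>C=C[N:9]1[N:7]=[N:6][C@H:3](C2CC2)[C:5]1(C)C`. N9-C5 and N6-C3 form, and we call this the methyl-bearing carbon at substituted nitrogen path. Here is the other way: `C=C[N:9]=[N+:7]=[N-:6].C[C:5](C)=[CH:3]C1CC1>>C=C[N:9]1[N:7]=[N:6][C:5](C)(C)[C@H:3]1C1CC1`. N9-C3 and N6-C5 form, and we call this the methyl-bearing carbon at terminal nitrogen path. Each product is a five-membered ring of three nitrogens and two carbons. On either path, N9-N7 drops to a single bond, and the carbon-carbon double bond drops to a single bond as well. The same four atoms end up bonded, only crossed.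

Let us hear the forecaster's reasoning from these drawings alone. The forecaster reasoned that the vinyl group on N9 would project toward any substituent on the carbon that N9 bonds to. It reasoned that the bare N6 could approach a carbon with substituents freely. The forecaster expected that C5 against N9 would bring two methyl groups near the vinyl group, and that the transition state would pay for it. It thought that C3, with only a cyclopropyl group and a hydrogen, would sit comfortably beside N9. The forecaster judged that the electronic effects of the methyl groups and the cyclopropyl group would roughly cancel. The forecaster argued that the methyl-bearing carbon at terminal nitrogen path would have the lower barrier.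

Energies are given in electronic energy at ωB97M-V/def2-TZVP//B3LYP-D3(BJ)/def2-SVP in the gas phase and a barrier is counted from the separated molecules, unless something else is named. The blind forecast that the methyl-bearing carbon at terminal nitrogen path would have the lower barrier does not hold: the barrier in electronic energy above the separated molecules at ωB97M-V/def2-TZVP//B3LYP-D3(BJ)/def2-SVP in the gas phase on the methyl-bearing carbon at terminal nitrogen path, 20.8 kcal/mol, and that on the methyl-bearing carbon at substituted nitrogen path, 21.2 kcal/mol, are about the same.

Now we go to the two saddle points, where the reacting atoms form a ring of five atoms on each path. For what comes next, the bond orders are of Wiberg's kind, in the IAO basis, at B3LYP-D3(BJ)/def2-SVP. We begin with the pairing of C5 with N6 and C3 with N9. N6-C5 at the transition state of the methyl-bearing carbon at terminal nitrogen path, 2.12 Å, is shorter than N9-C3, 2.23 Å. Crossing over, we pair C5 with N9 and C3 with N6. N9-C5 at the transition state of the methyl-bearing carbon at substituted nitrogen path, 2.22 Å, is longer than N6-C3, 2.13 Å.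

Where do these saddle points stand along the way from the two molecules to the ring? The transition state is early in both paths. And how far have the bonds come? The two paths are about the same in the mean share of their change in bond order that the two forming bonds have made and the synchronicity, all at the transition state.

Back to the two barriers, with the gap between them on the board. The barrier in electronic energy above the separated molecules at ωB97M-V/def2-TZVP//B3LYP-D3(BJ)/def2-SVP in the gas phase of the methyl-bearing carbon at substituted nitrogen path and that of the methyl-bearing carbon at terminal nitrogen path lie 0.4 kcal/mol apart, which counts as about the same. The methyl-bearing carbon at terminal nitrogen path and the methyl-bearing carbon at substituted nitrogen path lie too close to name a winner.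

Let us follow both paths down to their rings. The reaction energy in electronic energy between the separate, relaxed molecules of the two sides at ωB97M-V/def2-TZVP//B3LYP-D3(BJ)/def2-SVP in the gas phase on the methyl-bearing carbon at terminal nitrogen path, -32.5 kcal/mol, and that on the methyl-bearing carbon at substituted nitrogen path, -31.6 kcal/mol, are about the same.

One last pair of barriers remains to be written up. The barrier in electronic energy above the separated molecules at B3LYP-D3(BJ)/def2-SVP in the gas phase on the methyl-bearing carbon at terminal nitrogen path, 14.1 kcal/mol, and that on the methyl-bearing carbon at substituted nitrogen path, 14.5 kcal/mol, are about the same.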